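`N#C[C:5]1=[C:3](C#N)[C@@H:1]2[CH2:11][CH2:8][C@H:10]1[CH:7]=[C:2]2c1ccc(F)cc1`

Which bonds have to be made and broken among C1, C2, C3, C5, C7, C8, C10 and C11 in this step, `N#C[C:5]1=[C:3](C#N)[C@@H:1]2[CH2:11][CH2:8][C@H:10]1[CH:7]=[C:2]2c1ccc(F)cc1>>N#C[c:5]1[c:3](C#N)[cH:1][c:2](-c2ccc(F)cc2)[cH:7][cH:10]1.[CH2:11]=[CH2:8]`, and what barrier does it have?

As drawn, from left to right, this step is a retro-Diels-Alder loss of an alkene from a bicyclooctadiene to an arene.

Take the breaking bonds straight from the drawing: C1-C11 and C10-C8 break, and those two are the only sigma bonds that go. No pair of atoms that stands apart in the reactant ends up bonded, so this step makes no new connection; what it makes is bond order.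

Now look at the reactant. It holds a six-membered ring of C1, C3, C5, C10, C7 and C2. C1 and C10 are its bridgeheads, linked a second way by the two-carbon bridge of C11 and C8. The ring has two drawn double bonds, C3-C5 and C7-C2. C3 and C5 each carry a cyano group. C2 carries a para-fluorophenyl group and C7 a hydrogen. C1 and C10 each carry one hydrogen and are stereocentres as drawn, and C8 and C11 are methylene carbons.

With the bridge gone, the bonding inside the ring changes as well. C1-C3, C1-C2, C5-C10 and C10-C7, all drawn single in the reactant, gain double-bond character, while C3-C5 and C7-C2 give up double-bond character. C8-C11 rises to a double bond.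

Two molecules come out of the step. C8 and C11 are now the two methylene ends of ethene. The six ring atoms now make up a benzene ring, with the two cyano groups on neighbouring carbons, and C1 and C10 are bridgeheads no longer, each a ring carbon bearing its hydrogen.

On geometries from B3LYP-D3(BJ)/def2-SVP throughout: electronic energies in the gas phase, with barriers from the reactant at its lowest located minimum.

The barrier of this step: 32.2 kcal/mol at B3LYP/def2-SVP; 30.9 kcal/mol at B3LYP-D3(BJ)/def2-SVP; the move, -1.3 kcal/mol.

The 78 steps of its class computed alike show -1.0 kcal/mol in the median for that change, eight of ten between -1.5 kcal/mol and -0.8 kcal/mol: this step lies inside that span.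

A next step of this class computed alike: its barrier at B3LYP/def2-SVP plus the class's median, give or take 0.5 kcal/mol, is what to expect at B3LYP-D3(BJ)/def2-SVP: it held in eight of ten or more of these steps.

This step's own sum, 31.2 kcal/mol, misses its barrier at B3LYP-D3(BJ)/def2-SVP by 0.3 kcal/mol: within the allowance.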